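Let us start at the reactant end of the path, where every bond still stands as drawn. The molecule is `[H]/[N:4]=[CH:1]/[NH:3][C:2](=O)[NH2:8]`. Read it from left to right with me. N4 is the imine nitrogen, doubly bonded to C1. C1 carries N3, and N3 is bonded to the carbonyl carbon C2. On the other side of C2 sits the amino nitrogen N8, and one of its hydrogens is H8.

What comes out at the far end? Two fragments: `[NH2:4][CH+:1][NH-:3]` and `O=[C:2]=[NH:8]`. Compare the drawings and you can read off the work to be done. N8-H8 breaks, N4-H8 forms, and C2-N3 breaks, which cuts the chain in two. Count the reacting atoms round: N4, C1, N3, C2, N8, H8. At the transition state they form a ring of six atoms.

That leaves you with questions that the drawings cannot answer. How does the hand-over of H8 run, as seen from N8 and as seen from N4? Where on the path does the transition state lie? How high is the barrier?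

Two conventions, and then we walk. For what follows, bond orders are Wiberg bond orders in the IAO basis. Also, energies are given in electronic energy at B3LYP-D3(BJ)/def2-SVP in the gas phase, unless something else is named, and a barrier is counted from the minimum at the reactant end of the path.

Now stop at a point in the opening part of the stretch, and look at where H8 stands between its two nitrogens and at how long the link from the carbonyl carbon to N3 is. 25% into the stretch of the path in which the bonds change, the electronic energy at B3LYP-D3(BJ)/def2-SVP in the gas phase stands at 43.5 kcal/mol above the minimum at the reactant end of the path; N4-H8 is 1.55 Å long (bond order 0.19), N8-H8 is 1.06 Å long (0.70), C2-N3 is 1.71 Å long (0.70).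

What to look at next? The top of the path. As for its position, the transition state lies at 42% of the stretch of the path in which the bonds change. The height is your next question. For the path itself the calculation finds a barrier of 55.6 kcal/mol in electronic energy above the minimum at the reactant end of the path at B3LYP-D3(BJ)/def2-SVP in the gas phase. Energies recomputed on the same geometries yield a barrier of 56.4 kcal/mol in electronic energy above the minimum at the reactant end of the path at ωB97M-V/def2-TZVP//B3LYP-D3(BJ)/def2-SVP in the gas phase.

And the two bonds that hold H8? You asked how the hydrogen is passed from one nitrogen to the other. Here is the answer of the calculation: along the path N8-H8 and N4-H8 change together.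

Now go on to the product end. Look once again at the same three distances, and ask yourself which nitrogen owns H8 and what is left between C2 and N3. 100% into the stretch of the path in which the bonds change, the electronic energy at B3LYP-D3(BJ)/def2-SVP in the gas phase stands at 39.8 kcal/mol above the minimum at the reactant end of the path; N4-H8 is 1.02 Å long (bond order 0.86), N8-H8 is 2.04 Å long (0.05), C2-N3 is 2.31 Å long (0.09).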